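Which bonds have to be made and broken? In this reaction, `C=[N:7][CH:5](N)[CH:8](N)[CH:3]=C>>N/[CH:5]=[CH:8]\N.C=[N:7][CH:3]=C`, C3-N7 forms, C8-C3 breaks and C5-N7 breaks. This step is classed by the bonds that change in it: a carbon-nitrogen bond forms, a carbon-carbon bond breaks, a carbon-nitrogen bond breaks and a carbon-carbon single bond becomes a double bond; the other members are steps that start from one molecule, taken from two public data sets and computed anew, that share this pattern. Membership goes by the changing bonds and by which of them share an atom, not by what else the molecule bears; the largest member has 10 non-hydrogen atoms.

What are you looking at? The reactant is an open chain of eight non-hydrogen atoms, with two saturated carbons, C5 and C8, at its centre and an unsaturated arm on each side. C5 bears a hydrogen and an amino group and is bonded to N7, which carries a double bond to a methylene end. C8 also bears a hydrogen and an amino group, and its other neighbour is C3, a vinyl carbon with a double bond to a methylene end of its own.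

What happens at N7? It exchanges C5 as its neighbour for C3, and C3 parts from C8. At the saddle point the reacting atoms C3, N7, C5 and C8 form a ring of four atoms. One reactant gives you two products. In the first, C5-C8 rises to a double bond, and C5 and C8 each bear one hydrogen and one amino group, the two amino groups on the same side as drawn. In the second, the new bond C3-N7 joins the two arms into a chain of four non-hydrogen atoms with a double bond at each end.

Both barriers are electronic energies in the gas phase, counted from the minimum at the reactant end of the path, on geometries from B3LYP-D3(BJ)/def2-SVP. This step's barrier reads 62.3 kcal/mol at B3LYP/def2-SVP and 61.8 kcal/mol at B3LYP-D3(BJ)/def2-SVP, a move by -0.5 kcal/mol. Over 419 steps of the class, computed alike, that change has a median of -0.5 kcal/mol; its middle eight tenths run from -1.5 kcal/mol to +0.1 kcal/mol: this step lies inside that span. The class's median move is small, -0.5 kcal/mol, so it is the allowance that counts; for a next step of this class computed alike, add the class's median to its barrier at B3LYP/def2-SVP and allow 1.0 kcal/mol either way for the barrier at B3LYP-D3(BJ)/def2-SVP: eight of ten or more of the counted steps lay inside. If nothing is added, this step's barrier at B3LYP/def2-SVP is 0.5 kcal/mol off the one at B3LYP-D3(BJ)/def2-SVP; adding the median gives 61.8 kcal/mol and leaves 0.0 kcal/mol: within the allowance. This step belongs to the 419 steps counted.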